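The case starts from two small partners, and the drawn structures already say a good deal. In the azide `CC[N:7]=[N+:3]=[N-:2]`, the ethyl group sits on N7, N3 stands in the middle of the nitrogen chain, and N2 at the far end carries no group. In the alkene `C[C:9](C1CCC1)=[CH2:8]`, C9 bears a methyl group and a cyclobutyl ring, while C8 is a bare methylene end.

Two bonds form on either path, and the two ends of the azide can meet the two alkene carbons in two ways. The substituted carbon at substituted nitrogen path, drawn as `CC[N:7]=[N+:3]=[N-:2].C[C:9](C1CCC1)=[CH2:8]>>CC[N:7]1[N:3]=[N:2][CH2:8][C@@:9]1(C)C1CCC1`, forms N7-C9 and N2-C8. Its product is `CC[N:7]1[N:3]=[N:2][CH2:8][C@@:9]1(C)C1CCC1`, in which the ethyl-bearing N7 is bonded to C9, the carbon with the methyl group and the cyclobutyl ring. The substituted carbon at terminal nitrogen path, drawn as `CC[N:7]=[N+:3]=[N-:2].C[C:9](C1CCC1)=[CH2:8]>>CC[N:7]1[N:3]=[N:2][C@@:9](C)(C2CCC2)[CH2:8]1`, forms N7-C8 and N2-C9. Its product is `CC[N:7]1[CH2:8][C@:9](C)(C2CCC2)[N:2]=[N:3]1`, in which N7 is bonded to the methylene carbon C8. On either path, C8-C9 drops to a single bond and N7-N3 drops to a single bond.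

The forecaster reasoned that the two groups on C9 would make the alkene electron-rich, and that its filled orbital would have the larger lobe on C8. It reasoned that the accepting orbital of the azide would have its larger lobe on N2, and that N7 would be the nucleophilic end. The forecaster thought that the best overlap would pair N2 with C8 and N7 with C9. It also reasoned that positive character building at C9 would be stabilised by the two alkyl groups. The forecaster judged that C9 beside the ethyl-bearing N7 would carry a penalty, but it expected that the electronic preference would outweigh that penalty. The forecaster expected that the substituted carbon at substituted nitrogen path would have the lower barrier.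

The level is ωB97M-V/def2-TZVP//B3LYP-D3(BJ)/def2-SVP in the gas phase, the energies are given in electronic energy and a barrier is counted from the separated molecules, unless something else is named. The blind forecast that the substituted carbon at substituted nitrogen path would have the lower barrier does not hold: the barrier in electronic energy above the separated molecules at ωB97M-V/def2-TZVP//B3LYP-D3(BJ)/def2-SVP in the gas phase on the substituted carbon at terminal nitrogen path, 21.0 kcal/mol, and that on the substituted carbon at substituted nitrogen path, 20.6 kcal/mol, are about the same.

The two transition states come next. At each one the reacting atoms form a ring of five atoms, and the two new bonds are the ones to inspect. Bond orders are Wiberg bond orders in the IAO basis, at B3LYP-D3(BJ)/def2-SVP.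

Start with the substituted carbon at substituted nitrogen path, where C9 meets N7 and C8 meets N2. N7-C9 at the transition state of the substituted carbon at substituted nitrogen path, 2.20 Å, is longer than N2-C8, 2.11 Å. In bond order, N7-C9 has made 29% of its change in bond order at the transition state of the substituted carbon at substituted nitrogen path, and N2-C8 has made 38% of its change in bond order.

The substituted carbon at terminal nitrogen path pairs the atoms the other way, C9 with N2 and C8 with N7. N7-C8 at the transition state of the substituted carbon at terminal nitrogen path, 2.15 Å, and N2-C9, 2.18 Å, are about the same. In bond order, N7-C8 has made 34% of its change in bond order at the transition state of the substituted carbon at terminal nitrogen path, and N2-C9 has made 34% of its change in bond order.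

As for the position of these saddle points on their paths, the transition state is early in both paths.

That leaves the gap between the two barriers. The barrier in electronic energy above the separated molecules at ωB97M-V/def2-TZVP//B3LYP-D3(BJ)/def2-SVP in the gas phase of the substituted carbon at substituted nitrogen path and that of the substituted carbon at terminal nitrogen path lie 0.4 kcal/mol apart, which counts as about the same. The substituted carbon at substituted nitrogen path and the substituted carbon at terminal nitrogen path lie too close to name a winner.

The two products are a separate matter: they are different ring isomers, with C9 bonded to N7 in one and to N2 in the other. On the product side, the reaction energy in electronic energy between the separate, relaxed molecules of the two sides at ωB97M-V/def2-TZVP//B3LYP-D3(BJ)/def2-SVP in the gas phase on the substituted carbon at terminal nitrogen path, -32.8 kcal/mol, is lower than that on the substituted carbon at substituted nitrogen path, -29.9 kcal/mol.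

The method used for the geometries also has a pair of barriers, and in that comparison the barrier in electronic energy above the separated molecules at B3LYP-D3(BJ)/def2-SVP in the gas phase on the substituted carbon at terminal nitrogen path, 14.6 kcal/mol, and that on the substituted carbon at substituted nitrogen path, 13.6 kcal/mol, are about the same.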